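`CC[N:4]=[N+:1]=[N-:3].N#C[C:9](C#N)=[CH2:2]`

Start with a ring of five atoms: N4, N1 and N3 of the nitrogen chain, then C9 and C2 of the alkene. Here is the ethyl case, drawn with its labels: `CC[N:4]=[N+:1]=[N-:3].N#C[C:9](C#N)=[CH2:2]>>CC[N:4]1[N:1]=[N:3][C:9](C#N)(C#N)[CH2:2]1`. Read the two new bonds off the drawing. N4-C2 forms at the methylene end, and N3-C9 forms at the carbon that bears both cyano groups. C2-C9 drops to a single bond, and N4-N1 drops to a single bond as well.

Now the one change. You take `CC[N:4]=[N+:1]=[N-:3]` and put `N#CC[N:4]=[N+:1]=[N-:3]` in its place, with a cyanomethyl group where the ethyl group stood. Where does that group sit? Directly on N4, an atom that takes on a new bond in this step. The other molecule, `C=C(C#N)C#N`, is the same in both reactions. So two questions are open. What happens to the barrier? And what do you find at each transition state, at N4 and at the other end of the chain?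

Take the barrier. Unless something else is named, barriers are counted from the separated molecules and given in electronic energy, in the gas phase, at ωB97M-V/def2-TZVP//B3LYP-D3(BJ)/def2-SVP. With that settled, going from the ethyl member to the cyanomethyl member raises the barrier in electronic energy above the separated molecules at ωB97M-V/def2-TZVP//B3LYP-D3(BJ)/def2-SVP in the gas phase by 4.0 kcal/mol, from 12.1 kcal/mol to 16.1 kcal/mol.

Now the transition states. Charges are IAO charges and bond orders are Wiberg bond orders in the IAO basis, at B3LYP-D3(BJ)/def2-SVP. Where on the path do they lie? The transition state is early in both members. The group stands on N4, and the bond to ask about is N4-C2, with N3-C9 as its counterpart. Which of the two has come further in the ethyl case? At the transition state of the ethyl member, N3-C9 is less advanced than N4-C2. Put the two reactions next to each other, and the two members are about the same in the mean share of their change in bond order that the two forming bonds have made, the charge on N4 and the charge on C2, all at the transition state.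

How evenly do the two bonds change? The synchronicity at the transition state of the ethyl member, 0.64, is smaller than that at the transition state of the cyanomethyl member, 0.71. What charges do you see at the other end of the new ring, on N3 and C9? You find a charge of -0.09 e on N3 at the transition state of the ethyl member, with a charge of -0.14 e on C9. Next to them stand a charge of -0.07 e on N3 at the transition state of the cyanomethyl member and a charge of -0.12 e on C9.

Where does the step end? The reaction energy in electronic energy between the separate, relaxed molecules of the two sides at ωB97M-V/def2-TZVP//B3LYP-D3(BJ)/def2-SVP in the gas phase for the ethyl member, -22.7 kcal/mol, and that for the cyanomethyl member, -22.1 kcal/mol, are about the same. And the two barriers at the level of the optimised structures? The barrier in electronic energy above the separated molecules at B3LYP-D3(BJ)/def2-SVP in the gas phase for the cyanomethyl member, 10.5 kcal/mol, is higher than that for the ethyl member, 7.4 kcal/mol.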